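The bonds that have to change can be read from `C[C@:5]1(C2OCCO2)[CH2:4][O:6][C:2]1=O>>C[C:5](C1OCCO1)=[C:2]=O.[CH2:4]=[O:6]`. C5-C4 breaks and O6-C2 breaks, while C5-C2 rises to a double bond and C4-O6 rises to a double bond. All four of these bonds belong to the four-membered ring of the reactant. C5 also carries a methyl group and a five-membered ring with two oxygen atoms, and C2 keeps its exocyclic oxygen. C5 and C2 stay together in `CC(=C=O)C1OCCO1`, and C4 and O6 leave as the separate molecule `C=O`. The step drawn here, read from left to right, is a [2+2] cycloreversion of a beta-lactone to a ketene and a carbonyl compound.

The saddle point of this step and the minima on both sides were optimised at B3LYP-D3(BJ)/def2-SVP, and every other level in this discussion is a single point on those geometries. How high does the saddle point lie above the reactant? And how far does that number differ from one level to the next, with the structures held as they are? In what comes next, unless something else is named, an energy here is an electronic energy at B3LYP-D3(BJ)/def2-SVP in the gas phase, and a barrier is counted from the reactant at its lowest located minimum.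

The series in the calculation opens with a change of basis set alone: set against B3LYP-D3(BJ)/def2-SVP, B3LYP-D3(BJ)/6-31G(d)//B3LYP-D3(BJ)/def2-SVP moves the barrier, counted from the reactant at its lowest located minimum, by 0.9 kcal/mol, which counts as about the same, both in electronic energy in the gas phase. The next single point stays with that basis set: set against B3LYP-D3(BJ)/def2-SVP, M06-2X/6-31G(d)//B3LYP-D3(BJ)/def2-SVP raises the barrier, counted from the reactant at its lowest located minimum, by 6.2 kcal/mol, both in electronic energy in the gas phase. The one after it returns to the basis set of the optimisation: set against B3LYP-D3(BJ)/def2-SVP, PBE0-D3(BJ)/def2-SVP//B3LYP-D3(BJ)/def2-SVP raises the barrier, counted from the reactant at its lowest located minimum, by 6.2 kcal/mol, both in electronic energy in the gas phase. Two levels remain, each with a basis set of its own. Set against B3LYP-D3(BJ)/def2-SVP, ωB97M-V/def2-TZVP//B3LYP-D3(BJ)/def2-SVP raises the barrier, counted from the reactant at its lowest located minimum, by 3.4 kcal/mol, both in electronic energy in the gas phase. Set against B3LYP-D3(BJ)/def2-SVP, ωB97X-D/6-311+G(d,p)//B3LYP-D3(BJ)/def2-SVP raises the barrier, counted from the reactant at its lowest located minimum, by 5.2 kcal/mol, both in electronic energy in the gas phase.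

With those shifts stated, the barriers themselves can be set down in the same order of levels. With the saddle point and the minima on both sides kept as optimised at B3LYP-D3(BJ)/def2-SVP, the barrier in electronic energy above the reactant at its lowest located minimum in the gas phase comes to 59.8 kcal/mol at B3LYP-D3(BJ)/def2-SVP, 58.9 kcal/mol at B3LYP-D3(BJ)/6-31G(d), 66.0 kcal/mol at M06-2X/6-31G(d), 66.0 kcal/mol at PBE0-D3(BJ)/def2-SVP, 63.2 kcal/mol at ωB97M-V/def2-TZVP and 65.0 kcal/mol at ωB97X-D/6-311+G(d,p).

A second question concerns the two sides of the arrow, taken as separate molecules: how far apart do they lie? The calculation assigns the step a 40.1 kcal/mol reaction energy in electronic energy between the separate, relaxed molecules of the two sides at B3LYP-D3(BJ)/def2-SVP in the gas phase. With the basis set exchanged as before, the step carries a 40.1 kcal/mol reaction energy in electronic energy between the separate, relaxed molecules of the two sides at B3LYP-D3(BJ)/6-31G(d)//B3LYP-D3(BJ)/def2-SVP in the gas phase. The next two levels of the series give a 44.7 kcal/mol reaction energy in electronic energy between the separate, relaxed molecules of the two sides at M06-2X/6-31G(d)//B3LYP-D3(BJ)/def2-SVP in the gas phase and a 48.2 kcal/mol reaction energy in electronic energy between the separate, relaxed molecules of the two sides at PBE0-D3(BJ)/def2-SVP//B3LYP-D3(BJ)/def2-SVP in the gas phase. The series closes with a 40.5 kcal/mol reaction energy in electronic energy between the separate, relaxed molecules of the two sides at ωB97M-V/def2-TZVP//B3LYP-D3(BJ)/def2-SVP in the gas phase and a 39.9 kcal/mol reaction energy in electronic energy between the separate, relaxed molecules of the two sides at ωB97X-D/6-311+G(d,p)//B3LYP-D3(BJ)/def2-SVP in the gas phase.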